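`F[C:2](=[CH2:7])[CH:4]=[O:8].C1[CH:1]=[CH:6]1`

The ring in which the bonds change at the transition state has six atoms, C1, C6, O8, C4, C2 and C7, and they stand labelled in the reaction as drawn: `F[C:2](=[CH2:7])[CH:4]=[O:8].C1[CH:1]=[CH:6]1>>F[C:2]1=[CH:4][O:8][C@H:6]2C[C@H:1]2[CH2:7]1`. The step drawn here, read from left to right, is a hetero-Diels-Alder reaction of a heterodiene with an alkene. The heterodiene `[CH2:7]=[C:2](F)[CH:4]=[O:8]` is a three-carbon aldehyde, with O8 double-bonded to C4 and the terminal methylene C7 double-bonded to C2. The alkene `[CH:6]1=[CH:1]C1` is cyclopropene, whose double bond joins C1 and C6. The product `F[C:2]1=[CH:4][O:8][C@H:6]2C[C@H:1]2[CH2:7]1` is one molecule of two fused rings: a six-membered ring that holds O8, and a three-membered ring that shares the C1-C6 bond with it. Two new bonds close the six-membered ring: C7-C1 forms and O8-C6 forms. C7-C2 drops to a single bond, C4-O8 drops to a single bond and C1-C6 drops to a single bond, while C2-C4 rises to a double bond. A fluorine atom stands on C2, and C4, C1 and C6 each bear one hydrogen. C1 and C6 are stereocentres in the product as drawn. In this class two molecules become one; for both reaction energies the reactant side's energy is taken off the product side's: a difference between the separate, relaxed molecules of the two sides; the geometries, the harmonic frequencies and the energies all come from one level, B3LYP-D3(BJ)/def2-SVP in the gas phase. This step's reaction energy is -55.6 kcal/mol in electronic energy and -49.3 kcal/mol with zero-point energy: a correction of +6.3 kcal/mol. Every vibration keeps some energy even at absolute zero, its zero-point energy; two molecules end as one, so free motion has turned into further vibrations, and the product side holds more zero-point energy. Over 22,029 computed steps of every class in which two molecules become one (up to 28 non-hydrogen atoms), the middle one of the corrections is +4.5 kcal/mol; four in five stay between +3.4 kcal/mol and +5.6 kcal/mol; a step of an unknown class can go by this: add 4.5 kcal/mol to its electronic reaction energy, give or take 1.1 kcal/mol. That margin comes from the classes counted, most of them cycloadditions, and holds less often outside them. +5.3 kcal/mol is the median correction of 174 counted steps of this one class; four in five of them lie from +4.9 kcal/mol to +6.0 kcal/mol; the step told here stands over that range. On a further step of the class the estimate of the reaction energy with zero-point energy is its electronic reaction energy plus 5.3 kcal/mol, give or take 0.7 kcal/mol (how far that range reaches from its median); such a margin covers the correction alone and says nothing of how accurate either reaction energy is. The coarser rule, worked on this step, gives -51.1 kcal/mol where the calculation has -49.3 kcal/mol: 1.8 kcal/mol apart, outside the coarser rule's margin of 1.1 kcal/mol. With the class's median instead, -55.6 kcal/mol plus 5.3 kcal/mol makes -50.3 kcal/mol, 1.0 kcal/mol away from the computed -49.3 kcal/mol, outside the class's margin of 0.7 kcal/mol; the nearer estimate is the class's.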